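`C=C[C:3]#[N+:4][O-:7].O=C/[CH:5]=[CH:2]/c1ccco1`

Start with the bonds, class. C3-C5 forms and O7-C2 forms; these are the two new bonds. C3-N4, drawn triple in `C=C[C:3]#[N+:4][O-:7]`, drops to a double bond, and C5-C2, drawn double in `O=C/[CH:5]=[CH:2]/c1ccco1`, drops to a single bond. What do you get when both new bonds are closed? You get `C=C[C:3]1=[N:4][O:7][C@H:2](c2ccco2)[C@H:5]1C=O`, where C3, N4, O7, C2 and C5 make up a five-membered ring. Look at what hangs on these atoms. C3 carries a vinyl group, C2 carries the furyl ring, and C5 carries the aldehyde group.

Now picture the saddle point. There the reacting atoms form a ring of five atoms, and the aldehyde's carbonyl group is s-trans to the reacting C5-C2 double bond. Where were the structures found? The saddle point and the minima on both sides were optimised at B3LYP-D3(BJ)/def2-SVP in the gas phase, and each other level is a single point on those structures.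

Here is what you need to ask. How high is the barrier, and how does the number differ when another level is applied to these same structures? Before any number, fix the convention: energies are given in electronic energy at B3LYP-D3(BJ)/def2-SVP in the gas phase, unless something else is named, and a barrier is counted from the separated molecules.

Take the shifts one by one, beginning with the level that keeps the name of the functional. Set against B3LYP-D3(BJ)/def2-SVP, B3LYP/6-31G(d)//B3LYP-D3(BJ)/def2-SVP raises the barrier, counted from the separated molecules, by 6.4 kcal/mol, both in electronic energy in the gas phase (this shift includes the effect of dropping the dispersion correction). And the remaining level? Set against B3LYP-D3(BJ)/def2-SVP, ωB97X-D/6-311+G(d,p)//B3LYP-D3(BJ)/def2-SVP raises the barrier, counted from the separated molecules, by 5.3 kcal/mol, both in electronic energy in the gas phase.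

With the shifts in hand, you can read the barriers themselves, in the same order of levels: the barrier in electronic energy above the separated molecules in the gas phase, always with the saddle point and the minima on both sides as optimised at B3LYP-D3(BJ)/def2-SVP, comes to 6.8 kcal/mol at B3LYP-D3(BJ)/def2-SVP, 13.2 kcal/mol at B3LYP/6-31G(d) and 12.1 kcal/mol at ωB97X-D/6-311+G(d,p).

What about the energy of the whole step? At the geometry's own level the calculation finds a reaction energy of -31.4 kcal/mol in electronic energy between the separate, relaxed molecules of the two sides at B3LYP-D3(BJ)/def2-SVP in the gas phase. Next in the order stands a reaction energy of -26.8 kcal/mol in electronic energy between the separate, relaxed molecules of the two sides at B3LYP/6-31G(d)//B3LYP-D3(BJ)/def2-SVP in the gas phase. For the third level the result is a reaction energy of -37.1 kcal/mol in electronic energy between the separate, relaxed molecules of the two sides at ωB97X-D/6-311+G(d,p)//B3LYP-D3(BJ)/def2-SVP in the gas phase.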